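The question is which bonds have to be made and broken in `Br[c:2]1o[cH:9][cH:4][cH:8]1.N#C[C:1]#[CH:7]>>N#C[C:1]1=[CH:7][C@H:9]2O[C@:2]1(Br)[CH:8]=[CH:4]2`, and what barrier this step carries. The step drawn here, read from left to right, is a Diels-Alder reaction with an alkyne as the dienophile.

The bonds to be made are C2-C1 and C9-C7, two new carbon-carbon single bonds. None of the drawn bonds breaks outright, and the remaining changes are changes of bond order. One molecule, `Br[c:2]1[cH:8][cH:4][cH:9]o1`, is a furan ring with a bromine atom on C2. The ring oxygen links C2 and C9, and the carbon chain between those two atoms runs through C8 and C4. Written with localised bonds, C2-C8 and C4-C9 are the double bonds of the ring, and C8-C4 is the single bond between them. C2 carries the bromine atom and the ring oxygen, C9 carries the ring oxygen and one hydrogen, and C8 and C4 carry one hydrogen each. The other molecule, `[CH:7]#[C:1]C#N`, is a terminal alkyne with C1-C7 as its triple bond. C1 carries the cyano group and C7 carries one hydrogen. The bromine-bearing C2 bonds to the cyano-bearing C1, and C9 bonds to C7. C2-C8 drops to a single bond, C4-C9 drops to a single bond, and C8-C4 rises to a double bond. C1-C7 is a double bond in the product. The product, `N#C[C:1]1=[CH:7][C@@H:9]2[CH:4]=[CH:8][C@@:2]1(Br)O2`, has a new six-membered carbon ring bridged across C2 and C9 by the oxygen, and C2 now bears the bromine atom, the oxygen, C1 and C8.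

Counted from the separated molecules: electronic energies, gas phase, geometries from B3LYP-D3(BJ)/def2-SVP throughout. At M06-2X/def2-TZVP this step's barrier is 22.5 kcal/mol, at ωB97M-V/def2-TZVP 22.3 kcal/mol: a move by -0.2 kcal/mol. The class's own record, 78 steps computed alike: a median move of +0.1 kcal/mol, eight of ten from -0.5 kcal/mol to +0.7 kcal/mol: this step lies inside that span. The class's median move, +0.1 kcal/mol, is small: what counts on a next step of this class computed alike is the allowance: the barrier at M06-2X/def2-TZVP with the median added came within 0.6 kcal/mol of the barrier at ωB97M-V/def2-TZVP in eight of ten or more of these steps. For this step the sum is 22.6 kcal/mol and the barrier at ωB97M-V/def2-TZVP 22.3 kcal/mol: 0.3 kcal/mol apart, within the allowance; without the median added the miss is 0.2 kcal/mol; this step is one of the 78 steps counted.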